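The groups at the reacting atoms can be read from the reactant, `C[C@H:1](c1ccoc1)[c:9]1[n:8][o:7][c:3](=O)[o:4]1`. C1 is a stereocentre carrying a methyl group, a hydrogen and a furan ring, and its fourth bond runs to C9 of a five-membered ring. That ring contains C9, N8, O7, C3 and O4 in sequence and closes from O4 back to C9; C3 also bears a carbonyl oxygen outside the ring. The step as drawn is `C[C@H:1](c1ccoc1)[c:9]1[n:8][o:7][c:3](=O)[o:4]1>>C[C@H:1](c1ccoc1)[N:8]=[C:9]=[O:4].O=[C:3]=[O:7]`. As drawn, from left to right, this step is a loss of carbon dioxide from a dioxazolone to an isocyanate (the Lossen type).

Two molecules stand on the product side. One is the isocyanate `C[C@@H:1]([N:8]=[C:9]=[O:4])c1ccoc1`, whose isocyanate group is made of N8, C9 and O4, with C9 as its central carbon and N8 attached to C1. The other is carbon dioxide, `O=[C:3]=[O:7]`, made of C3, O7 and the carbonyl oxygen of the ring. One bond is new: C1-N8 forms. Three bonds are gone: C1-C9 breaks, N8-O7 breaks and C3-O4 breaks. C1 and its substituents thus pass from C9 to the neighbouring ring atom N8, and N8 stands at the stereocentre in the position that C9 occupies in the reactant. In the isocyanate, C9-O4 rises to a double bond. In carbon dioxide, O7-C3 rises to a double bond.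

In this class one molecule becomes two; everything here is at B3LYP-D3(BJ)/def2-SVP in the gas phase, the geometries and harmonic frequencies too; both reaction energies are taken between the separate, relaxed molecules of the two sides, the reactant side's energy being taken off the product side's. In electronic energy the reaction energy is -40.0 kcal/mol, with zero-point energy -42.6 kcal/mol: this step's correction comes to -2.6 kcal/mol. Zero-point energy is what vibrations hold even at absolute zero; one molecule ends as two, so some vibrations have turned into free motion, and the product side holds less zero-point energy. Over 8,144 computed steps of every class in which one molecule becomes two (up to 24 non-hydrogen atoms), the correction has a median of -3.8 kcal/mol, and four in five lie between -5.0 kcal/mol and -2.4 kcal/mol; so a step of no known class is estimated by its electronic reaction energy less 3.8 kcal/mol, with 1.4 kcal/mol as the margin. For the 256 steps counted in this class alone the correction has a median of -2.6 kcal/mol and spans -2.8 kcal/mol to -2.5 kcal/mol in four cases of five; the step told here stands inside that range. The class's rule gives a further step's reaction energy with zero-point energy as its electronic reaction energy less 2.6 kcal/mol, give or take 0.2 kcal/mol, that range's farthest reach from its median; neither margin says how accurate a reaction energy is at this level: each measures the spread of the correction. On this step, by the count of molecules alone, -40.0 kcal/mol less 3.8 kcal/mol gives -43.8 kcal/mol, 1.2 kcal/mol from the computed -42.6 kcal/mol: inside the count's margin of 1.4 kcal/mol. With the class's median, -40.0 kcal/mol less 2.6 kcal/mol, the estimate for this step, -42.6 kcal/mol, meets the computed value to the tenth; here the class's rule comes nearer.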